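`N#CC/[CH:5]=[CH:7]/[CH2:2][O:9][CH:4]=[CH2:6]>>N#CC[C@H:5]([CH2:6][CH:4]=[O:9])[CH:7]=[CH2:2]`

`c1cncc(/[CH:5]=[CH:7]/[CH2:2][O:9][CH:4]=[CH2:6])c1>>c1cncc([C@H:5]([CH2:6][CH:4]=[O:9])[CH:7]=[CH2:2])c1`

The two reactions shown share their class: either one, taken from left to right as drawn, is a Claisen-type [3,3]-sigmatropic rearrangement of an allyl vinyl or allyl aryl ether, sulfide or amine.

The single change between the two structures is the group on C5: a cyanomethyl group in the cyanomethyl member, a 3-pyridyl group in the 3-pyridyl member. The left-hand side of each reaction is an open-chain ether. O9 carries a vinyl unit through C4, with terminal C6, and an allyl unit through C2, whose double bond lies between C7 and C5. The right-hand side of each reaction is an aldehyde, with C4 as the carbonyl carbon, and C5 now bears a vinyl unit made up of C7 and C2 as well as the methylene carbon C6. In both reactions, C6-C5 forms and O9-C2 breaks. C4-O9 rises to a double bond, as does C2-C7, while C6-C4 drops to a single bond, as does C7-C5. The changed group stands directly on C5 on both sides: at one end of a double bond on the left, and on the carbon that carries the new bond to C6 on the right. In the cyanomethyl member, its methylene carbon is bonded to C5 and bears the cyano group; in the 3-pyridyl member, a carbon of the pyridine ring is bonded to C5.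

The structures of reactants and products were optimised once, at B3LYP-D3(BJ)/def2-SVP, and their harmonic frequencies come from that level too; a difference of 1.0 kcal/mol or less is too close to call; above that, the lower reaction energy is the more negative or less positive one; neither the level nor the medium changes: each number is a reaction energy at B3LYP-D3(BJ)/def2-SVP in the gas phase; both reaction energies are defined alike: the difference between the reactant and the product, each at its lowest located minimum, with the left-hand side subtracted; the zero-point-corrected energy of a molecule is its electronic energy together with what its harmonic vibrations hold at absolute zero.

In electronic energy, -17.5 kcal/mol is computed as the reaction energy of the cyanomethyl member, -10.6 kcal/mol as that of the 3-pyridyl member, so that the cyanomethyl member lies 6.9 kcal/mol lower.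

The cyanomethyl member's reaction energy in the zero-point-corrected energy amounts to -17.7 kcal/mol, the 3-pyridyl member's to -11.2 kcal/mol, so that the cyanomethyl member lies 6.5 kcal/mol lower.

The difference, the 3-pyridyl member's reaction energy less the cyanomethyl member's, is what a formal exchange would cost or give: the 3-pyridyl member's reaction forwards together with the cyanomethyl member's backwards.

As the kind of energy changes, the cyanomethyl member's reaction energy shifts by -0.2 kcal/mol, the 3-pyridyl member's by -0.6 kcal/mol; the difference reads +6.9 kcal/mol in electronic energy and +6.5 kcal/mol in the zero-point-corrected energy and so changes by 0.4 kcal/mol.

Within the class (1,477 counted pairs from 1,515 reactions), by size, reaction energies shift by 0.4 kcal/mol in the median and differences change by 0.2 kcal/mol; eight in ten differences change by no more than 0.4 kcal/mol; a lower member is named in electronic energy in 1,083 pairs; in the zero-point-corrected energy that member stays lower in 1,047, gives way in none, and the call is too close in 36; this pair was itself counted.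

Given a further pair from this class, the difference in electronic energy is kept as the estimate in the zero-point-corrected energy, with 0.4 kcal/mol either way covering eight cases out of ten; in 1,047 of the 1,083 ranked pairs the lower member stays the same; the 0.2 kcal/mol of a difference compares with 0.4 kcal/mol for a reaction energy on its own: at least double; agreement between the two settings is counted; the accuracy of the harmonic treatment is a separate matter.

This pair's own difference changes by 0.4 kcal/mol between the two settings, within the rule's 0.4 kcal/mol; in electronic energy as in the zero-point-corrected energy, the lower reaction energy belongs to the cyanomethyl member.

How often such an estimate holds was counted on some computed cases of the class; for further cases it may hold less often.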